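Start with the groups on the drawing: `[cH:4]1[cH:8][n:11][n:6][cH:9][n:5]1.CC(C)[C:1](C)=[CH2:7]>>CC(C)[C@@:1]1(C)[C@H:9]2[N:6]=[N:11][C@H:8]([CH:4]=[N:5]2)[CH2:7]1`. The step drawn here, read from left to right, is a Diels-Alder reaction of an azine with an alkene. The azine is a six-membered ring of three carbons and three nitrogens, with N11 bonded to N6. The two ring carbons that react are C8 and C9. They are separated by N11 and N6 on one side of the ring and by C4 and N5 on the other. Each of them carries one hydrogen and no other group. C9 stands between two nitrogens, N6 and N5, whereas C8 stands between a nitrogen, N11, and a carbon, C4. C4 also carries one hydrogen. The alkene has its double bond between C7 and C1. C7 is a methylene end with two hydrogens. C1 carries no hydrogen; its two groups are a methyl group and an isopropyl group. The two alkene carbons therefore differ as drawn: one bears only hydrogens, and the other bears two carbon groups. Two bonds form. The new bond C8-C7 ties the methylene end to the azine, and the new bond C9-C1 ties the carbon with the two groups to it. C7-C1 drops to a single bond. In the azine ring, C8-N11, N6-C9, C4-C8 and C9-N5 each drop to a single bond, while N11-N6 and C4-N5 each rise to a double bond. What is new in the product is a bicyclic cage: C8 and C9 are bridgehead carbons, each with its hydrogen, linked by three two-atom bridges, N11-N6, C4-N5 and C7-C1. B3LYP-D3(BJ)/def2-SVP, gas phase, for energies, geometries and harmonic frequencies alike; in this class two molecules meet at the saddle point, and both barriers count from the separated molecules. Vibrations keep half a quantum each even at absolute zero: the zero-point energy; its change on the way to the saddle point goes into the barrier. 18.2 kcal/mol in electronic energy, 20.0 kcal/mol with zero-point energy: a correction of +1.8 kcal/mol. 223 reactions of the class are counted: their median correction is +1.8 kcal/mol, and four of five run from +1.5 kcal/mol to +2.1 kcal/mol. A margin of 0.3 kcal/mol around the electronic barrier plus 1.8 kcal/mol took in at least four in five of these reactions: keep it for a further reaction. Here: 20.0 kcal/mol by the sum, 20.0 kcal/mol by the calculation: 0.0 kcal/mol apart, inside the margin.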